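Two bonds have to be made in `Br[C:1]#[N+:7][O-:8].CC(C)(Br)[CH:5]=[O:4]>>CC(C)(Br)[C@H:5]1[O:8][N:7]=[C:1](Br)[O:4]1`: C1-O4 and O8-C5. Nothing has to break outright. C1 carries a bromine and is joined to N7, and N7 is joined to O8, which has the formal minus charge, while N7 has the formal plus charge. O4 and C5 are the two ends of the carbonyl group, and C5 carries a hydrogen and the carbon with the bromine and two methyl groups. Reading across to the product, C1-N7 is drawn triple on the left and double on the right, and O4-C5 drops to a single bond.

As drawn, from left to right, this step is a 1,3-dipolar cycloaddition of a nitrile oxide to a carbonyl group. At the saddle point the reacting atoms form a ring of five atoms. That saddle point and the minima on both sides were optimised at B3LYP-D3(BJ)/def2-SVP, and every other level here is a single point on those same structures. As a synthetic chemist I want a number to plan around, so two things are open. How high is the barrier to this step? And how far does that number differ from level to level?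

For the energies, unless something else is named, barriers are counted from the separated molecules and given in electronic energy, in the gas phase, at B3LYP-D3(BJ)/def2-SVP. Keep the structures and take the single points one by one. In electronic energy in the gas phase, the change from B3LYP-D3(BJ)/def2-SVP to B3LYP/6-31G(d)//B3LYP-D3(BJ)/def2-SVP raises the barrier, counted from the separated molecules, by 3.3 kcal/mol. The next single point stands on those same structures. In electronic energy in the gas phase, the change from B3LYP-D3(BJ)/def2-SVP to M06-2X/6-31G(d)//B3LYP-D3(BJ)/def2-SVP raises the barrier, counted from the separated molecules, by 1.4 kcal/mol. What does the dispersion term do to the barrier? At B3LYP-D3(BJ)/def2-SVP, in electronic energy, the D3(BJ) dispersion term lowers the barrier, counted from the separated molecules, by 6.2 kcal/mol.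

Now the barriers themselves, beginning from the level of the optimisation. The step starts from a barrier of 7.5 kcal/mol in electronic energy above the separated molecules at B3LYP-D3(BJ)/def2-SVP in the gas phase. Next stands a barrier of 10.8 kcal/mol in electronic energy above the separated molecules at B3LYP/6-31G(d)//B3LYP-D3(BJ)/def2-SVP in the gas phase. Then comes a barrier of 8.9 kcal/mol in electronic energy above the separated molecules at M06-2X/6-31G(d)//B3LYP-D3(BJ)/def2-SVP in the gas phase. The remaining single point has a barrier of 13.7 kcal/mol in electronic energy above the separated molecules at B3LYP/def2-SVP//B3LYP-D3(BJ)/def2-SVP in the gas phase.

What separates the two sides of the reaction at each of these levels? The optimisation's own level has a reaction energy that comes to -37.0 kcal/mol in electronic energy between the separate, relaxed molecules of the two sides at B3LYP-D3(BJ)/def2-SVP in the gas phase. Next stands a reaction energy that comes to -36.8 kcal/mol in electronic energy between the separate, relaxed molecules of the two sides at B3LYP/6-31G(d)//B3LYP-D3(BJ)/def2-SVP in the gas phase. Then comes a reaction energy that comes to -51.0 kcal/mol in electronic energy between the separate, relaxed molecules of the two sides at M06-2X/6-31G(d)//B3LYP-D3(BJ)/def2-SVP in the gas phase. The remaining single point has a reaction energy that comes to -31.0 kcal/mol in electronic energy between the separate, relaxed molecules of the two sides at B3LYP/def2-SVP//B3LYP-D3(BJ)/def2-SVP in the gas phase. Outside that comparison, ωB97M-V/def2-TZVP, which benchmarks usually find more accurate, gives this step a reaction energy of -46.0 kcal/mol on the same geometries. ωB97M-V/def2-TZVP also gives this step a barrier of 9.7 kcal/mol, though there it is not clearly the better level.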